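`CO[CH:4]=[C:2]=O.Fc1cc(F)cc([CH:7]=[O:8])c1`

The forecaster reasoned that the aldehyde oxygen O8 would attack the central ketene carbon C2. The step drawn here, read from left to right, is a [2+2] cycloaddition of a ketene with a carbonyl compound to a beta-lactone. Partner A is `CO[CH:4]=[C:2]=O`, which bears C2 and C4, and partner B is `[O:8]=[CH:7]c1cc(F)cc(F)c1`, which bears C7 and O8. As drawn, C2 carries the ketene oxygen, C4 carries the methoxy group and a hydrogen, and C7 is the aldehyde carbon joined to the ring with the two fluorine atoms. C4-C7 and C2-O8 are the new bonds. The product as drawn has a four-membered ring.

What has to be settled from these drawings? Three things: how long the new bonds are at the saddle point, where that saddle point stands on the path, and how high it lies.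

The forecaster reasoned that C4-C7 would have to wait until the first interaction had polarised both partners. It concluded that the step would be strongly asynchronous. The forecaster reasoned that C2 would be easy to reach and that the short bond of the product would bring O8 close at the saddle point. It expected C4-C7 to stay clearly longer than C2-O8 there. The forecaster reasoned that C2-O8 mostly formed and C4-C7 only beginning would mean intermediate progress overall. It concluded that the transition state would be central. The forecaster thought that the methoxy group on C4 would push density into the ketene and that the two fluorine atoms would make C7 more electrophilic. It expected this match of donor and acceptor to lower the barrier, and it guessed a height above the complex of the two partners.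

Now the calculation. Is there one saddle point joining the two ends? The search ends on a structure with a single imaginary frequency of 311i cm-1, and along the path the bonds change in one stage. What has to be known there is the distance from O8 to C2. The optimised structure has a C2-O8 distance of 1.85 Å at the transition state, and the forecast of 1.95 Å for C2-O8 was 0.10 Å too long, which counts as a hit. And the other new bond, between C4 and C7? The same structure has a C4-C7 distance of 2.60 Å. The forecast of 2.25 Å for C4-C7 was 0.35 Å too short. A yardstick for both distances lies at the finished ring, where the path closes with a C2-O8 distance of 1.37 Å at the product end of the path and a C4-C7 distance of 1.57 Å.

How much bond does each distance carry? For that question, by bond order is meant the Wiberg bond order in the IAO basis, by charge the IAO charge. The structure shows a bond order of 0.38 for C2-O8 at the transition state and a bond order of 0.15 for C4-C7. The bonds drawn double in the partners show a bond order of 1.43 for C4-C2 and a bond order of 1.50 for C7-O8. How much of the whole journey does that amount to? In the calculation, C2-O8 stands at 34% of its change in bond order, and C4-C7 stands at 16% of its change in bond order. The two forming bonds have made 25% of their change in bond order on average. The blind forecast that the transition state would be central does not hold: this is an early transition state.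

What of the sequence along the whole path? Along the path C4-C7 lags behind C2-O8, with a synchronicity of 0.63 at the transition state. And what does the motion across the saddle point look like? C2-O8 makes up 88% of the stretching of the two forming bonds in the imaginary mode, and C4-C7 makes up 12% of the stretching of the two forming bonds in the imaginary mode.

What does it cost to bring the partners into this shape? Unless something else is named, an energy here is an electronic energy at B3LYP-D3(BJ)/def2-SVP in the gas phase, and a barrier is counted from the complex of the two partners. The electronic distortion energy of partner A at B3LYP-D3(BJ)/def2-SVP in the gas phase, 14.1 kcal/mol, is larger than that of partner B, 2.5 kcal/mol. Set against that cost stands an electronic interaction energy of -10.9 kcal/mol between the two distorted partners at the transition state at B3LYP-D3(BJ)/def2-SVP in the gas phase. Which frontier pair stands closer for this contact? The gap from the HOMO of partner A to the LUMO of partner B at B3LYP-D3(BJ)/def2-SVP, 3.3 eV, is smaller than the gap from the HOMO of partner B to the LUMO of partner A at B3LYP-D3(BJ)/def2-SVP, 5.7 eV. Where does the path finish? Next comes a reaction energy of -31.6 kcal/mol in electronic energy between the minima at the two ends of the path at B3LYP-D3(BJ)/def2-SVP in the gas phase.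

Does a surrounding medium disturb the height? One check reads like this: Going from the gas phase to the SMD (solvation model based on density) continuum model of acetonitrile at B3LYP-D3(BJ)/def2-SVP, in electronic energy, moves the barrier, counted from the separated molecules, by 0.2 kcal/mol, which counts as about the same. Does the height depend on the method? One answer is a barrier in electronic energy above the complex of the two partners at M06-2X/6-311+G(d,p)//B3LYP-D3(BJ)/def2-SVP in the gas phase that comes to 17.1 kcal/mol. Another is a barrier in electronic energy above the complex of the two partners at PBE0-D3(BJ)/def2-SVP//B3LYP-D3(BJ)/def2-SVP in the gas phase that comes to 10.5 kcal/mol. A third is a barrier in electronic energy above the complex of the two partners at B3LYP/6-31G(d)//B3LYP-D3(BJ)/def2-SVP in the gas phase that comes to 12.9 kcal/mol. Last comes a barrier in electronic energy above the complex of the two partners at B3LYP-D3(BJ)/def2-SVP in the gas phase that comes to 11.6 kcal/mol. The blind forecast of 23.0 kcal/mol for the barrier in electronic energy above the complex of the two partners at B3LYP-D3(BJ)/def2-SVP in the gas phase was 11.4 kcal/mol too high.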